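Let us start with what is on the board. The shared partner is `c1ccc(O[C:8]([CH:10]=[C:1]=[O:4])=[O:2])cc1`. C1 is the ketene carbon and carries O4. C10 carries one hydrogen and joins C1 to C8, the ester carbon, and C8 holds the carbonyl oxygen O2 and the phenoxy group. Across from it we draw an aldehyde: `C[CH:3]=[O:6]` in the methyl member, `[CH2:3]=[O:6]` in the hydrogen member. Written out for the methyl member, the reaction is `c1ccc(O[C:8]([CH:10]=[C:1]=[O:4])=[O:2])cc1.C[CH:3]=[O:6]>>C[C@@H:3]1[O:2][C:8](Oc2ccccc2)=[CH:10][C:1](=[O:4])[O:6]1`.

We can read the bonds straight off this drawing. O2-C3 forms, and C1-O6 forms. C8-C10 rises to a double bond, while O2-C8 drops to a single bond, C10-C1 drops to a single bond and C3-O6 drops to a single bond. The methyl member ends in `C[C@H]1OC(=O)C=C(Oc2ccccc2)O1`, a six-membered ring with two ring oxygens, and the hydrogen member ends in `O=C1C=C(Oc2ccccc2)OCO1`.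

The two reactions differ in one group, and it stands on C3, an atom that gains a bond. What should that group do? The forecaster reasoned that a methyl on C3 would push electron density into the carbonyl and make O6 a slightly better donor toward C1. The forecaster expected the same methyl to make C3 less electrophilic toward O2 and to get in the way of the ester oxygen and the hydrogen on C10. The forecaster judged that these two effects would outweigh the gain at O6. The forecaster concluded that the hydrogen member would have the lower barrier, and it guessed a size for the gap.

What follows is electronic energy at ωB97M-V/def2-TZVP on geometries from B3LYP-D3(BJ)/def2-SVP in the gas phase wherever nothing else is named, with each barrier counted from the separated molecules. The blind forecast that the hydrogen member would have the lower barrier does not hold: the barrier in electronic energy above the separated molecules at ωB97M-V/def2-TZVP//B3LYP-D3(BJ)/def2-SVP in the gas phase for the hydrogen member, 4.4 kcal/mol, is higher than that for the methyl member, 3.3 kcal/mol. As to the size of the gap, the blind forecast of 2.0 kcal/mol for the gap by which the hydrogen member would lie below the other, both barriers taken in electronic energy above the separated molecules at ωB97M-V/def2-TZVP//B3LYP-D3(BJ)/def2-SVP in the gas phase, came out 3.1 kcal/mol too large. Setting the two members side by side, the barrier in electronic energy above the separated molecules at ωB97M-V/def2-TZVP//B3LYP-D3(BJ)/def2-SVP in the gas phase of the methyl member lies 1.1 kcal/mol below that of the hydrogen member.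

Now we turn to the two transition states. By bond order is meant the Wiberg bond order in the IAO basis, at B3LYP-D3(BJ)/def2-SVP. The transition state is early in both members.

We start at C3, the atom that carries the change, and with O2-C3, the bond it gains. The two members are about the same in the mean share of their change in bond order that the two forming bonds have made and the share of its change in bond order that O2-C3 has made, all at the transition state.

C1-O6 is the other forming bond, and O6 stands next to C3. The share of its change in bond order that C1-O6 has made at the transition state of the hydrogen member, 27%, is smaller than that at the transition state of the methyl member, 36%.

Within the methyl member, which of the two forming bonds has come the furthest? C1-O6 is further along than O2-C3 at the transition state of the methyl member.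

How evenly do the two members change their bonds? The synchronicity at the transition state of the methyl member, 0.67, is smaller than that at the transition state of the hydrogen member, 0.84.

And where does each step end? The reaction energy in electronic energy between the separate, relaxed molecules of the two sides at ωB97M-V/def2-TZVP//B3LYP-D3(BJ)/def2-SVP in the gas phase for the methyl member, -21.1 kcal/mol, is higher than that for the hydrogen member, -24.9 kcal/mol.

We finish with one more look at the two barriers. The barrier in electronic energy above the separated molecules at B3LYP-D3(BJ)/def2-SVP in the gas phase for the hydrogen member, -0.3 kcal/mol, is higher than that for the methyl member, -1.4 kcal/mol.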